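Question: what barrier does the step below have in each of two kinds of calculation on one set of geometries, how does this step stand among its class, and what is to be allowed for on a next step of that class?

In the ylide `[CH:3]#[N+:1][CH2-:6]`, C3 bears one hydrogen and is triply bonded to N1, which carries the positive formal charge; N1 links it to C6, a methylene carbon with the negative formal charge. In the alkene `CCOC(=O)[CH:9]=[C:7](C)C`, C9 bears one hydrogen and the ethyl ester group, and C7, doubly bonded to C9, bears two methyl groups. The whole reaction as drawn is `[CH:3]#[N+:1][CH2-:6].CCOC(=O)[CH:9]=[C:7](C)C>>CCOC(=O)[C@H:9]1[CH:3]=[N:1][CH2:6][C:7]1(C)C`. As drawn, from left to right, this step is a 1,3-dipolar cycloaddition of a nitrile ylide to an alkene.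

C3-C9 forms between the hydrogen-bearing carbon of the ylide and the ester-bearing carbon of the alkene. C6-C7 forms between the methylene carbon and the carbon with the two methyl groups. C9-C7 drops to a single bond. The new ring has five members, C9, C3, N1, C6 and C7, with a carbon-nitrogen double bond between C3 and N1, and C9 is now a drawn stereocentre.

Both barriers are electronic energies in the gas phase, counted from the separated molecules, on geometries from B3LYP-D3(BJ)/def2-SVP. This step's barrier reads 5.2 kcal/mol at B3LYP-D3(BJ)/def2-SVP and 7.2 kcal/mol at B3LYP-D3(BJ)/def2-TZVP, a move by +2.0 kcal/mol. Computed alike, 250 steps of its class show a median move of +1.9 kcal/mol; between +1.4 kcal/mol and +2.6 kcal/mol fall eight of ten moves: this step lies inside that span. For a next step of this class computed alike, add the class's median to its barrier at B3LYP-D3(BJ)/def2-SVP and allow 0.7 kcal/mol either way for the barrier at B3LYP-D3(BJ)/def2-TZVP: it held in eight of ten or more of these steps. By themselves this step's two barriers differ by 2.0 kcal/mol; the class's median added gives a sum of 7.1 kcal/mol, 0.1 kcal/mol away: within the allowance. The 250 steps counted include this step.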